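At the reactant end of the path, before any bond has started to change, every atom of the step still belongs to one molecule, a six-membered ring that holds sulfur and oxygen side by side. With labels on the reacting atoms, the whole step is `CC(C)C[C:2]1=[CH:1][CH2:4][O:5][S@:3](=O)[CH2:8]1>>CC(C)C[C:2]([CH:1]=[CH2:4])=[CH2:8].O=[S:3]=[O:5]`. The step drawn here, read from left to right, is a retro-hetero-Diels-Alder loss of sulfur dioxide from a sultine to a diene. The reactant `CC(C)C[C:2]1=[CH:1][CH2:4][O:5][S@:3](=O)[CH2:8]1` has its ring atoms in the order C2, C1, C4, O5, S3, C8, and C8 closes back onto C2. C2 and C1 share the one carbon-carbon double bond of the ring. C4 and C8 are methylene carbons: C4 is bonded to the ring oxygen O5, and C8 to the sulfur S3. S3 is bonded to three atoms, namely O5, C8 and an oxygen outside the ring, drawn doubly bonded to it, and S3 is drawn as a stereocentre. That outer oxygen stays on S3 throughout the step. Among the ring carbons, C2 is the one that bears a substituent: an isobutyl group, attached through its methylene carbon, with the branch point one carbon further out. C1 carries one hydrogen, and C4 and C8 carry two each. Two bonds break in the step: C8-S3 and C4-O5. With both gone, the ring is open in two places and falls into two molecules. The four carbons C8, C2, C1 and C4 make up the chain of the diene `[CH2:4]=[CH:1][C:2](=[CH2:8])CC(C)C`, while S3, O5 and the outer oxygen leave as `O=[S:3]=[O:5]`. C8-C2 rises to a double bond, and C1-C4 rises to a double bond as well, while C2-C1 drops to a single bond. O5-S3 rises to a double bond. The isobutyl group stays on C2, now an inner carbon of the diene, and C8 and C4 become its two methylene ends. Every bond that gains order joins atoms already bonded in the reactant. At the saddle point the six reacting atoms C1, C2, C4, O5, S3 and C8 form a ring, and its shape is endo. Counted from the minimum at the reactant end of the path, the energies are electronic, at B3LYP-D3(BJ)/def2-SVP in the gas phase; how far a bond has come is measured by the share made of its change in Wiberg bond order from end to end of the path. 20.0 kcal/mol is the barrier, +9.0 kcal/mol the reaction energy. The saddle point in numbers: C8-S3 2.21 Å (bond order 0.45) and C4-O5 2.01 Å (bond order 0.37). On the mean the two breaking bonds have come 57% of their way at the saddle point; the 85 steps of its class computed alike show a median of 55%, eight of ten between 52% and 57%: this step lies at the upper edge of that span, within a point of its end. These steps split at their median reaction energy, +7.3 kcal/mol: the less uphill half has its saddle points at a median of 54%, the other half at 57%: in this class the bonds have come less far at the saddle points of the less uphill steps; this step is of the more uphill half. Three classes, computed alike and ordered by their median reaction energies, each with that median and, behind it, the median of how far the bonds have come at its saddle points: 88 steps of the kind an allylboration of an aldehyde: -35.9 kcal/mol, 38%; 153 steps of the kind a hetero-Diels-Alder reaction of a heterodiene with an alkene: -28.7 kcal/mol, 36%; this step's own class, 85 steps: +7.3 kcal/mol, 55%. Eight of ten or more of the steps of this step's class keep within 3 points of its median; allow for as much on a next step of the class; less far the less uphill that next step is.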